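Let us put the step on the board: `c1c2c([C@@H]3C[C:3](C(O3)=O)=[CH2:5])ccnc2ccc1.F[C:7](F)F>>c1cc2c(nccc2[C@@H]2C[C:3]([CH2:5][C:7](F)(F)F)C(=O)O2)cc1`. C5 is a terminal methylene carbon, double-bonded to C3. C3 sits in the ring, bonded to the carbonyl carbon of the cyclic ester and to a ring methylene group. C7 is the carbon of the trifluoromethyl radical and bears three fluorines. The ring of the substrate has five atoms, and the saturated ring carbon bonded to the ring oxygen carries a quinolinyl group.

What has to change? C5-C7 is the new bond, and C5-C3 falls to a single bond. In the product the radical centre is drawn on C3, next to the carbonyl group. The step is an addition of a carbon radical at the methylene end of an alkene that bears a carbonyl group.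

Now we turn to the saddle point. How long is the forming bond there, and how far has C5-C3 stretched from its length in the reactant? The computed structure has a C5-C7 distance of 2.45 Å at the saddle, with C5-C3 measuring 1.34 Å in the transition structure. Set beside it, the reactant picture has C5-C3 measuring 1.32 Å at the path's start. The product picture has C5-C3 at 1.48 Å at the end of the path, with C5-C7 at 1.52 Å at the product end of the path.

Our energies need a frame: we state the setting: gas-phase electronic energy, with barriers measured from the two partners' complex. Behind both energies and geometries stands OrbMol v2, a neural network potential. How high is the climb to the saddle point? The computation finds a barrier of 1.8 kcal/mol. And where does the product side lie? For the whole step we have a reaction energy that comes to -42.2 kcal/mol between the minima at either end. The barrier starts from one conformer and arrangement of the partners, and a lower one is not ruled out. The potential imitates ωB97M-V with def2-TZVPD.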